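Take the reaction as drawn: `C[CH2:8][CH:9](N)[NH:5][C:6](=O)C#N>>[H]/[N:5]=[CH:9]\N.C[CH2:8][C:6](=O)C#N`. In this step, as in every member of its class, a carbon-carbon bond forms, a carbon-carbon bond breaks, a carbon-nitrogen bond breaks and a carbon-nitrogen single bond becomes a double bond; the members are steps that start from one molecule, all from two public data sets and recomputed here. For the class it counts which bonds change and which of them share an atom, nothing else in the molecule; no member has more than 10 non-hydrogen atoms.

Which bonds have to be made and broken here? C8-C6 forms, C9-C8 breaks, N5-C6 breaks, and C9-N5 rises to a double bond. That is four bonds to keep in view, and all of them lie among four atoms: C8, C9, N5 and C6.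

What do you start from? One open-chain molecule. Look at C9: it carries a hydrogen, an amino group, the nitrogen N5, and C8, the methylene carbon of an ethyl group. C9 therefore holds two nitrogens and one carbon. What sits on C8? Two hydrogens and the methyl group. N5 carries a hydrogen and belongs to an amide, and its carbonyl carbon C6 bears the oxygen and a cyano group. At the saddle point, the reacting atoms C8, C9, N5 and C6 form a ring of four atoms.

And what comes out? Two molecules. With the new C8-C6 bond, C6 bears the ethyl group beside its oxygen and its cyano group: you have propanoyl cyanide, `CCC(=O)C#N`. With the new double bond C9-N5, you have formamidine, `[H]/N=C\N`.

Measured from the minimum at the reactant end of the path, the two barriers share one level, B3LYP-D3(BJ)/def2-SVP in the gas phase, which also gave geometries and harmonic frequencies; in this class one molecule passes through the saddle point. No vibration is ever at rest; what all of them keep at absolute zero is the zero-point energy, and its change enters the barrier. This step's barrier: 76.3 kcal/mol in electronic energy, 73.8 kcal/mol with zero-point energy; the correction is -2.5 kcal/mol. In the 151 steps counted for this class the median correction is -3.2 kcal/mol, four in five from -4.2 kcal/mol to -2.4 kcal/mol; this step's correction lies inside that range. With 3.2 kcal/mol taken off, the electronic barrier met the barrier with zero-point energy within 1.0 kcal/mol in at least four of five counted steps; the same serves for a further step of the class. Here: 73.1 kcal/mol with the median correction, 73.8 kcal/mol by the calculation: 0.7 kcal/mol apart, inside the margin.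

How often such an estimate holds was counted on some computed cases of the class; for further cases it may hold less often.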